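Start with what sits on the reacting atoms. In the nitrile oxide `Clc1ccccc1[C:7]#[N+:5][O-:1]`, C7 carries an aryl ring with a chlorine next to the point of attachment, and O1 is the negatively charged end beyond N5. In the enal `CC/[CH:4]=[CH:2]/C=O`, C4 bears an ethyl group and C2 bears the aldehyde group. C7-C4 forms and O1-C2 forms, so a five-membered ring closes and gives `CC[C@@H:4]1[C:7](c2ccccc2Cl)=[N:5][O:1][C@H:2]1C=O`. At the saddle point the reacting atoms make a ring of five atoms, and the aldehyde carbonyl group is s-cis to the reacting double bond beside it.

The forecaster pictured both new bonds arising in a single transition state. It reasoned that the ethyl group on C4 would make the approach to C7 harder than at an unsubstituted alkene end. The chlorine on the aryl ring was expected to add a further cost without much electronic change. The forecaster thought the s-cis arrangement of the enal would lie above the extended one, so this path should not be the easiest available. For the reaction energy, the forecaster argued that two pi bonds would be traded for two sigma bonds, and it reasoned that the lost conjugation of the enal would take back part of the gain.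

Before any number, the convention: energies are given in electronic energy at ωB97M-V/def2-TZVP//B3LYP-D3(BJ)/def2-SVP in the gas phase, unless something else is named, and a barrier is counted from the separated molecules. For this saddle point the calculation finds a barrier in electronic energy above the separated molecules at ωB97M-V/def2-TZVP//B3LYP-D3(BJ)/def2-SVP in the gas phase that comes to 12.2 kcal/mol. Set against that climb, the blind forecast of 16.5 kcal/mol for the barrier in electronic energy above the separated molecules at ωB97M-V/def2-TZVP//B3LYP-D3(BJ)/def2-SVP in the gas phase lies 4.3 kcal/mol over the calculated value. The blind forecast of -44.0 kcal/mol for the reaction energy in electronic energy between the separate, relaxed molecules of the two sides at ωB97M-V/def2-TZVP//B3LYP-D3(BJ)/def2-SVP in the gas phase lies 0.2 kcal/mol under the calculated value and counts as a hit.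

The same saddle point can be quoted in other kinds of energy. As a start, going from electronic energy to electronic energy with zero-point energy at B3LYP-D3(BJ)/def2-SVP in the gas phase moves the barrier, counted from the separated molecules, by 0.8 kcal/mol, which counts as about the same. The enthalpy of activation is the difference in heat content between the saddle point and the starting molecules at the chosen temperature. For that step, going from electronic energy to enthalpy at B3LYP-D3(BJ)/def2-SVP in the gas phase moves the barrier, counted from the separated molecules, by 0.5 kcal/mol, which counts as about the same. Free energy is the next kind, and here going from electronic energy to free energy (harmonic, 1 atm) at B3LYP-D3(BJ)/def2-SVP in the gas phase raises the barrier, counted from the separated molecules, by 13.5 kcal/mol. With the harmonic treatment kept and the standard state changed, the result is a barrier in free energy (harmonic, 1 M) above the separated molecules at ωB97M-V/def2-TZVP//B3LYP-D3(BJ)/def2-SVP in the gas phase that comes to 23.9 kcal/mol. Treating the low modes differently at one atmosphere leads to a barrier in free energy (low modes after Grimme, 1 atm) above the separated molecules at ωB97M-V/def2-TZVP//B3LYP-D3(BJ)/def2-SVP in the gas phase that comes to 27.1 kcal/mol. With both changes applied, the number to quote is a barrier in free energy (low modes after Grimme, 1 M) above the separated molecules at ωB97M-V/def2-TZVP//B3LYP-D3(BJ)/def2-SVP in the gas phase that comes to 25.2 kcal/mol.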